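`O=[C:4]1[CH2:2][CH2:7][C@@H:8]1c1ccccn1`

Start with what you can read off the drawing. The four-membered ring holds C4, C2, C7 and C8. C4 carries the carbonyl oxygen, C8 next to it carries a pyridine ring, attached through the carbon beside the ring nitrogen, and C2 and C7 are plain methylene carbons. Here is the step as drawn: `O=[C:4]1[CH2:2][CH2:7][C@@H:8]1c1ccccn1>>O=[C:4]=[CH2:2].c1ccc([CH:8]=[CH2:7])nc1`. The step drawn here, read from left to right, is a [2+2] cycloreversion of a cyclobutanone to a ketene and an alkene.

What must change? The bonds C2-C7 and C8-C4 break. C2-C4 rises to a double bond in the ketene, and C7-C8 rises to a double bond in the alkene.

Before any number, what would you expect from this drawing? The forecaster reasoned that two sigma bonds would be traded for pi bonds alone, so the barrier should be high. The forecaster judged that the two breaking bonds would differ. Any radical or cationic character at C8 should spread into the pyridine ring, and the oxygen should help C4 in the same way. The forecaster argued that breaking C2-C7 first would leave two unstabilised methylene ends, which is mistaken: C2 would be stabilised by the carbonyl group next to it. From the forecaster's premises one would expect C8-C4 to stretch ahead of C2-C7. That asynchrony should give the path two stages around its single transition state. The forecaster reasoned that an uphill step should keep the saddle from lying early, and that the stabilised bond should keep it from looking like the products. So the transition state should be central.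

Now follow the path. Barriers are counted from the minimum at the reactant end of the path; unless something else is named they are given in electronic energy, in the gas phase, at B3LYP-D3(BJ)/def2-SVP. For what comes next, by bond order is meant the Wiberg bond order in the IAO basis.

Put your eye on C2-C7 and C8-C4. At 23% of the stretch of the path in which the bonds change the electronic energy at B3LYP-D3(BJ)/def2-SVP in the gas phase is 33.6 kcal/mol above the minimum at the reactant end of the path, with C2-C7 at 2.05 Å (bond order 0.77), C8-C4 at 1.61 Å (0.84).

Where does the transition state lie? The transition state lies at 54% of the stretch of the path in which the bonds change. The blind forecast that the transition state would be central holds: judged by how far the bond changes have come, the transition state is central.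

How high is the saddle? It comes with a barrier of 48.4 kcal/mol in electronic energy above the minimum at the reactant end of the path at B3LYP-D3(BJ)/def2-SVP in the gas phase. Beside it stands a barrier of 53.1 kcal/mol in electronic energy above the minimum at the reactant end of the path at ωB97M-V/def2-TZVP//B3LYP-D3(BJ)/def2-SVP in the gas phase. For the height itself: the blind forecast of 50.0 kcal/mol for the barrier in electronic energy above the minimum at the reactant end of the path at B3LYP-D3(BJ)/def2-SVP in the gas phase was 1.6 kcal/mol too high, which counts as a hit.

Do C2-C7 and C8-C4 change together, or one after the other? C2-C7 reaches half of its change at 46% of the stretch of the path in which the bonds change, while C8-C4 reaches half of its change at 57% of that stretch. C2-C7 is further along than C8-C4 at the transition state. As to the sequence, the blind forecast that C8-C4 would change before C2-C7 along the path has the numbers leaning against it: they put C2-C7 ahead, though not by enough on every measure for a firm call. The forecast that the path would run in two stages does not hold: the path runs in one stage.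

Now return to C2-C7 and C8-C4 on the far side of the saddle. At 77% of the stretch of the path in which the bonds change the electronic energy at B3LYP-D3(BJ)/def2-SVP in the gas phase is 40.7 kcal/mol above the minimum at the reactant end of the path, with C2-C7 at 2.53 Å (bond order 0.10), C8-C4 at 2.15 Å (0.19). The point at 77% of that stretch is not the path's end: its energy stands 21.0 kcal/mol above the minimum at the product end of the path. The calculation gives a reaction energy of 19.7 kcal/mol in electronic energy between the minima at the two ends of the path at B3LYP-D3(BJ)/def2-SVP in the gas phase.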